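Let me begin with what the forecaster could see: the structures on both sides, the bonds that change, and the question asked. It could see no number from the calculation, and you should put yourself in that same position. Here is the drawing: `CCC[NH2+:5][C@@:6](OCC(F)(F)F)(C(/C=C/c1ccc(O)cc1)=C/c1ccc(O)cc1)[O-:4].c1cc[nH:3][c:2](=[O:9])c1>>CCC[NH:5][C@@:6](OCC(F)(F)F)(C(/C=C/c1ccc(O)cc1)=C/c1ccc(O)cc1)[OH:4].c1cc[n:3][c:2]([OH:9])c1`

This is a proton relay through 2-pyridone that turns a zwitterionic tetrahedral adduct into the neutral one.

What can you read off the left side? C6 carries four groups: O4, N5, the oxygen of a trifluoroethoxy group, and a carbon bearing two arms that each end in a hydroxyphenyl ring. O4 has a negative formal charge. N5 has a positive one, and it bears a propyl group and H5. The pyridone has H3 on N3 and the carbonyl oxygen O9 on C2. Which bonds must change? O4-H3 and H5-O9 form, while N5-H5 and N3-H3 break. On the right, N5 is neutral, O4 bears the former H3, and the pyridone has become a hydroxypyridine with the former H5 on O9.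

What should you make of those two charges? The forecaster reasoned that opposite charges on adjacent groups would be very costly. It argued that neutralising them would release far more energy than moving the pyridone to its hydroxy form would cost. The forecaster concluded that the step would have an early, low barrier. It pictured O4 as the driving partner. It reasoned that the pyridone would then pull H5 from N5. It expected N5-H5 to be only moderately stretched at the transition state. It expected H3 to remain short of a full bond to O4 there, because the step should be early.

Now for the calculation. The neural network potential OrbMol v2 gave energies and geometries alike. The setting, unless another is named: free energy (298 K, 1 atm, low modes after Grimme), OrbMol v2, the gas phase, with a barrier measured from the minimum at the reactant end of the path; at that end the molecules lie together as one complex.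

What does the balance of the step look like? The step comes with a -2.9 kcal/mol reaction energy, between the minima at the two ends of the path, where the products lie together as one complex. And how high is the climb? The calculation finds a 2.3 kcal/mol barrier. The blind forecast of 3.0 kcal/mol for the barrier proved 0.7 kcal/mol too high. Only one starting conformer was followed.

Next come the lengths, and you can begin on the pyridone. Its nitrogen shows N3-H3 at 1.04 Å at the reactant end of the path and N3-H3 at 1.34 Å at the transition state. Its oxygen O9 shows H5-O9 at 1.41 Å at the transition state and H5-O9 at 1.00 Å at the product end of the path. Now look across at N5, where the optimised structures have N5-H5 at 1.05 Å at the reactant end of the path and N5-H5 at 1.14 Å at the transition state. The forecast of 1.18 Å for N5-H5 proved 0.04 Å too long. N5-H5 at the transition state, 1.14 Å, is shorter than N3-H3, 1.34 Å.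

How far has each bond changed? You need one definition for that: bond orders are Wiberg's, from GFN2-xTB. The two nitrogen bonds come with a bond order of 0.63 for N5-H5 at the transition state and a bond order of 0.37 for N3-H3. The two new bonds to oxygen come with a bond order of 0.49 for O4-H3 and a bond order of 0.25 for H5-O9. The two carbon-oxygen bonds show a bond order of 1.12 for O4-C6 and a bond order of 1.37 for O9-C2.

One length remains, and it belongs to the oxygen of the adduct. The calculation has O4-H3 at 0.99 Å at the product end of the path and O4-H3 at 1.16 Å at the transition state. The forecast of 1.24 Å for O4-H3 proved 0.08 Å too long. The potential was trained to reproduce ωB97M-V/def2-TZVPD. A fit to DFT on like steps lowered the energy of the saddle point by three tenths of a kcal/mol.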